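`C=[C:1]([C:8](N)=O)/[C:2](N)=[CH:7]\N`

Let us start with the bonds. C8-C7 forms and C8-C1 breaks, and that is the whole of the making and breaking. We draw the reactant as `C=[C:1]([C:8](N)=O)/[C:2](N)=[CH:7]\N` and the product as `C=[C:1]=[C:2](N)[C@H:7](N)[C:8](N)=O`. The group that travels is the amide group, through its carbonyl carbon C8. In the reactant C8 hangs on C1, the carbon that also carries the terminal methylene. In the product C8 sits on C7, the carbon that carries an amino group and a hydrogen.

Now the bonds in between. C2-C7 drops to a single bond. C2-C1 rises to a double bond. C1 keeps its double bond to the methylene carbon, so in the product C1 holds two double bonds in a row, and C7 becomes a stereocentre with four different neighbours.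

At the saddle point the reacting atoms C1, C2, C7 and C8 form a ring of four atoms. The saddle point and the minima on both sides of it were optimised at B3LYP-D3(BJ)/def2-SVP, and every other level we look at is a single point on those geometries.

What is open? How high is the barrier for the amide carbon to cross from C1 to C7? And how does that number differ from one level to the next, for this one saddle point?

A word on bookkeeping before we write any energy on the board: unless something else is named, an energy here is an electronic energy at B3LYP-D3(BJ)/def2-SVP in the gas phase, and a barrier is counted from the minimum at the reactant end of the path.

For the crossing itself, the barrier in electronic energy above the minimum at the reactant end of the path in the gas phase, always with the saddle point and the minima on both sides as optimised at B3LYP-D3(BJ)/def2-SVP, comes to 73.1 kcal/mol at B3LYP-D3(BJ)/def2-SVP, 70.4 kcal/mol at M06-2X/def2-TZVP and 67.1 kcal/mol at ωB97M-V/def2-TZVP.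

Next we ask what separates the two ends of the path. At the geometry's own level we find a reaction energy of 16.4 kcal/mol in electronic energy between the minima at the two ends of the path at B3LYP-D3(BJ)/def2-SVP in the gas phase. The second level on our board yields a reaction energy of 12.4 kcal/mol in electronic energy between the minima at the two ends of the path at M06-2X/def2-TZVP//B3LYP-D3(BJ)/def2-SVP in the gas phase. The third level yields a reaction energy of 11.9 kcal/mol in electronic energy between the minima at the two ends of the path at ωB97M-V/def2-TZVP//B3LYP-D3(BJ)/def2-SVP in the gas phase.

Now the shifts in the barrier against the geometry's own level, in the same order of levels. We write down that going from B3LYP-D3(BJ)/def2-SVP to M06-2X/def2-TZVP//B3LYP-D3(BJ)/def2-SVP, in electronic energy in the gas phase, lowers the barrier, counted from the minimum at the reactant end of the path, by 2.7 kcal/mol. For the remaining level, going from B3LYP-D3(BJ)/def2-SVP to ωB97M-V/def2-TZVP//B3LYP-D3(BJ)/def2-SVP, in electronic energy in the gas phase, lowers the barrier, counted from the minimum at the reactant end of the path, by 6.0 kcal/mol.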